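The forecaster could see the structures, the list of bonds that change, and the method to be used. It could see no energy, no length and no bond order from the calculation.

What do the structures say? The reactant `[OH:1][C@H:7]1[CH2:6][CH2:5]OC1` is a five-membered ring ether that carries a hydroxyl group on C7. The products are `[H][H]` and the open chain `C=COCC=O`. With labels, the step is `C1O[CH2:5][CH2:6][C@@H:7]1[OH:1]>>[H][H].C(O[CH:5]=[CH2:6])[CH:7]=[O:1]`. O1-H1 breaks, C5-H5 breaks and C7-C6 breaks, while H1-H5 forms. In the drawn product O1-C7 rises to a double bond, and C6-C5 rises to a double bond as well. The atoms H1, O1, C7, C6, C5 and H5 make a ring of six reacting atoms.

How high did the forecaster put the barrier? The forecaster reasoned that joining two hydrogens from oxygen and from carbon through such a ring should be costly, with poor overlap on the way. It thought that nothing in the structures would supply a strong driving force. The ring oxygen next to C5 was expected to steady some positive character at C5 as H5 leaves, and the forecaster judged that this help would not change the barrier dramatically.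

What geometry did it picture? The forecaster expected the new bond between the two hydrogens to be largely built at the saddle point, since it thought that the product side would lie above the reactant. The bond from C5 to H5 was expected to be stretched but still within reach of its carbon. The forecaster guessed that the transition state overall would be central.

Where do the four bonds stand at the saddle point? The calculation gives H1-H5 at 0.83 Å and C5-H5 at 2.18 Å and C7-C6 at 1.72 Å and O1-H1 at 1.60 Å at the transition state. For reference, the reactant has C5-H5 measuring 1.10 Å at the reactant end of the path and O1-H1 measuring 0.97 Å. The vibration that carries the molecule across shows a single imaginary frequency of 606i cm-1.

How far has each bond changed? Here bond orders are Wiberg bond orders in the IAO basis and charges are IAO charges, at B3LYP-D3(BJ)/def2-SVP. By that count, C5-H5 has covered 90% of the way to its product bond order at the transition state, and C7-C6 has covered 27% of the way to its product bond order. As for the carbon skeleton, H1-H5 is further along than C7-C6 at the transition state. For the set as a whole, on average the four forming and breaking bonds stand at 68% of their change in bond order at the transition state.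

Does charge move with H5? The calculation gives H5 with a charge of 0.13 e at the reactant end of the path and then H5 with a charge of -0.13 e at the transition state. Its carbon partner goes from C5 with a charge of -0.05 e at the reactant end of the path to C5 with a charge of 0.20 e at the transition state.

What does the climb cost? A convention comes before the number: unless something else is named, an energy here is an electronic energy at ωB97M-V/def2-TZVP on geometries from B3LYP-D3(BJ)/def2-SVP in the gas phase, and a barrier is counted from the minimum at the reactant end of the path. The calculation gives a barrier of 84.3 kcal/mol in electronic energy above the minimum at the reactant end of the path at ωB97M-V/def2-TZVP//B3LYP-D3(BJ)/def2-SVP in the gas phase. Across the whole step it gives a reaction energy of 43.5 kcal/mol in electronic energy between the minima at the two ends of the path at ωB97M-V/def2-TZVP//B3LYP-D3(BJ)/def2-SVP in the gas phase.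

What became of each guess? On the energy, the blind forecast of 68.0 kcal/mol for the barrier in electronic energy above the minimum at the reactant end of the path at ωB97M-V/def2-TZVP//B3LYP-D3(BJ)/def2-SVP in the gas phase came out 16.3 kcal/mol too low. On the new bond, the blind forecast of 0.98 Å for H1-H5 at the transition state came out 0.15 Å too long, which counts as a hit. On the bond from carbon to hydrogen, the forecast of 1.48 Å for C5-H5 came out 0.70 Å too short. On the place of the saddle point along the path, the blind forecast that the transition state would be central does not hold: the saddle point is late.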